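How can this diazo compound add to this alkene, and how high is the barrier on each of the four paths?

Let us start with the drawings and take our time. The diazo partner is `C[CH:5]=[N+:1]=[N-:4]`. Its carbon C5 bears a methyl group and one hydrogen, N1 is joined to C5, and N4 is the terminal nitrogen. The alkene is `C[C:2](C1CCC1)=[CH2:9]`. Its inner carbon C2 bears a methyl group and a cyclobutyl group, while C9 is a methylene end with nothing on it but two hydrogens. So the three-atom chain has a substituted carbon end and a nitrogen end, and the double bond has a substituted end and a methylene end.

The ring that closes has five atoms, and the chain can meet the double bond in two ways. Here is the first way, as path 2: `C[CH:5]=[N+:1]=[N-:4].C[C:2](C1CCC1)=[CH2:9]>>C[C@H:5]1[N:1]=[N:4][C@@:2](C)(C2CCC2)[CH2:9]1`. C5-C9 forms and N4-C2 forms, and C9-C2 and C5-N1 each drop to a single bond. Path 1 makes the same two bonds and gives the other configuration at C5: `C[C@H]1C[C@](C)(C2CCC2)N=N1`. The second way is path 3: `C[CH:5]=[N+:1]=[N-:4].C[C:2](C1CCC1)=[CH2:9]>>C[C@H:5]1[N:1]=[N:4][CH2:9][C@:2]1(C)C1CCC1`. Here C5-C2 forms and N4-C9 forms, and C5 and C2 end up as neighbours in the ring. Path 4 makes those same two bonds and differs from path 3 in the configuration at C5: `C[C@@H:5]1[N:1]=[N:4][CH2:9][C@:2]1(C)C1CCC1`. So four products come from two choices: which end meets which, and which configuration C5 takes.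

From these drawings alone, what would one expect? The forecaster reasoned that a new bond between C5 and C2 would force the methyl group on C5 against the groups on C2. It thought that the slim nitrogen end would tolerate the substituted carbon much better. It expected the carbon end of the diazo group to go to the exposed methylene. Inside each pair the cyclobutyl group was thought to be the group to keep away from the methyl group on C5. The forecaster judged that paths 1 and 3 would keep those two groups apart and that paths 2 and 4 would not. The forecaster expected that the barriers would rise from path 1 through path 2 and path 3 to path 4.

Before any energy, a convention: unless the sentence names something else, read every energy as electronic energy at ωB97M-V/def2-TZVP on geometries from B3LYP-D3(BJ)/def2-SVP in the gas phase and every barrier as measured from the separated molecules. The blind forecast that the barriers would rise in the order path 1, path 2, path 3 and path 4 holds as far as the calculation tells them apart: in rising order of the barrier in electronic energy above the separated molecules at ωB97M-V/def2-TZVP//B3LYP-D3(BJ)/def2-SVP in the gas phase: path 2, 14.9 kcal/mol, and path 1, 15.2 kcal/mol, about the same; path 3, 17.7 kcal/mol, and path 4, 18.5 kcal/mol, about the same.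

Look closely at the first pair. The barrier in electronic energy above the separated molecules at ωB97M-V/def2-TZVP//B3LYP-D3(BJ)/def2-SVP in the gas phase of path 1 and that of path 2 lie 0.3 kcal/mol apart, which counts as about the same. For that pair, path 2 and path 1 lie too close to name a winner. Across the fork, the barrier in electronic energy above the separated molecules at ωB97M-V/def2-TZVP//B3LYP-D3(BJ)/def2-SVP in the gas phase of path 2 lies 2.8 kcal/mol below that of path 3. Path 4 stands in the same comparison: the barrier in electronic energy above the separated molecules at ωB97M-V/def2-TZVP//B3LYP-D3(BJ)/def2-SVP in the gas phase of path 2 lies 3.6 kcal/mol below that of path 4.

What do the transition states look like? Here by bond order is meant the Wiberg bond order in the IAO basis, by charge the IAO charge, at B3LYP-D3(BJ)/def2-SVP. The transition state is early in all four paths. The two forming bonds have made 31% of their change in bond order on average at the transition state of path 2, and the two forming bonds have made 31% of their change in bond order on average at the transition state of path 1. The two forming bonds have made 34% of their change in bond order on average at the transition state of path 3, and the two forming bonds have made 34% of their change in bond order on average at the transition state of path 4. For the pair that joins C5 to C2, at the transition state of path 3, C5-C2 and N4-C9 are about equally far along, and at the transition state of path 4, C5-C2 and N4-C9 are about equally far along. For all four, in rising order of the synchronicity at the transition state: path 1, 0.88, and path 2, 0.88, about the same; path 4, 0.96, and path 3, 0.97, about the same.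

Now the charges, atom by atom. The three carbons carry -0.11 e on C5 at the transition state of path 2, -0.31 e on C9 and 0.00 e on C2. Next come -0.11 e on C5 at the transition state of path 1, -0.31 e on C9 and 0.00 e on C2. Then come -0.13 e on C5 at the transition state of path 3, 0.00 e on C2 and -0.32 e on C9. The fourth set is -0.13 e on C5 at the transition state of path 4, 0.01 e on C2 and -0.33 e on C9. The terminal nitrogen comes next: in rising order of the charge on N4 at the transition state: path 1, -0.13 e, and path 2, -0.13 e, about the same; path 3, -0.10 e, and path 4, -0.10 e, about the same.

Does the charge on N4 go along with the barrier here?

Among the four paths, in every pair that differs in both, the lower barrier in electronic energy above the separated molecules at ωB97M-V/def2-TZVP//B3LYP-D3(BJ)/def2-SVP in the gas phase goes with the more negative charge on N4 at the transition state.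

Now the reaction energies. In rising order of the reaction energy in electronic energy between the separate, relaxed molecules of the two sides at ωB97M-V/def2-TZVP//B3LYP-D3(BJ)/def2-SVP in the gas phase: path 2, -43.5 kcal/mol, and path 1, -43.4 kcal/mol, about the same; path 4, -39.2 kcal/mol, and path 3, -38.9 kcal/mol, about the same.

Does the reaction energy go along with the barrier here?

Among the four paths, in every pair that differs in both, the lower barrier in electronic energy above the separated molecules at ωB97M-V/def2-TZVP//B3LYP-D3(BJ)/def2-SVP in the gas phase goes with the lower reaction energy between the separate, relaxed molecules of the two sides.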